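What stands at the reactant end of the path, before any bond has started to change? One neutral molecule, drawn with its labels as `O=[c:6]1[o:7][c:1](-c2cccc(-c3ccccc3Cl)c2)[n:5][s:9]1`. The whole step, from that molecule to its two products, is drawn as `O=[c:6]1[o:7][c:1](-c2cccc(-c3ccccc3Cl)c2)[n:5][s:9]1>>O=[C:6]=[O:7].Clc1ccccc1-c1cccc([C:1]#[N+:5][S-:9])c1`. The step drawn here, read from left to right, is a loss of carbon dioxide from a 1,3,4-oxathiazol-2-one to a nitrile sulfide.

What does the ring consist of? It is a five-membered ring, and walking round it from the carbon that bears the substituent gives C1, N5, S9, C6, O7 and back to C1. Three different heteroatoms stand in it: one nitrogen, one sulfur and one oxygen. C6 lies between S9 and O7 and carries an oxygen outside the ring as a carbonyl group, the one oxygen without a label in the drawing.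

What sits on the reacting atoms? C1 carries a benzene ring, joined through a single carbon-carbon bond. That benzene ring bears a second benzene ring, meta to the point where it is joined to C1, and this second ring has a chlorine atom on the carbon next to the link between the two rings. N5, S9 and O7 carry no group beyond their neighbours in the ring.

Which bonds break? Two of them, both in the ring. C1-O7 breaks. S9-C6 breaks. The two cuts lie on either side of the pair C6 and O7, so that pair leaves the ring with the carbonyl oxygen still on C6.

What becomes of that fragment? It is carbon dioxide, `O=[C:6]=[O:7]`. C6-O7 rises to a double bond, and C6 now stands between two oxygens and is bonded to nothing else.

And the other fragment? It keeps C1, N5 and S9 as an open chain, with the sulfur-nitrogen bond still in place: `Clc1ccccc1-c1cccc([C:1]#[N+:5][S-:9])c1`. This is the nitrile sulfide. C1-N5 is drawn there as a triple bond, N5 carries a formal positive charge and S9 a formal negative charge. The two charges cancel, so this product is neutral overall, as the reactant is. The aryl group with its chlorine passes through the step as drawn, on C1 at both ends.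

Counted from the minimum at the reactant end of the path, the energies are electronic, at B3LYP-D3(BJ)/def2-SVP in the gas phase; how far a bond has come is measured by the share made of its change in Wiberg bond order from end to end of the path. The barrier comes to 33.9 kcal/mol, the reaction energy to +8.7 kcal/mol. The saddle point has C1-O7 at 2.05 Å (bond order 0.27) and S9-C6 at 2.20 Å (bond order 0.52).

At the saddle point the two breaking bonds have come 62% of their way on the mean; its class, 44 steps computed alike, has a median of 62%, with eight of ten from 61% to 63%: this step lies at that median. Up to a reaction energy of +8.6 kcal/mol, their median, these steps make up the less uphill half, with saddle points at a median of 62%; the other half at 62%: within a point of each other: in this class the two halves do not part; this step is of the more uphill half. Three classes, computed alike and ordered by their median reaction energies, each with that median and, behind it, the median of how far the bonds have come at its saddle points: 145 steps of the kind a 1,3-dipolar cycloaddition of an azide to an alkyne: -66.6 kcal/mol, 22%; 66 steps of the kind a transfer of two hydrogens from formic acid to a carbonyl group, drawn as one step: -17.7 kcal/mol, 42%; this step's own class, 44 steps: +8.6 kcal/mol, 62%.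

In 100 of every 100 steps of this step's class the bond that stands in C1-O7's place is further along at the saddle point than the one in S9-C6's, in 0 the other way round; in 0 the two are level or no call can be made; in this step C1-O7 is the further along. In this step's class the bonds have come within one point of the class's median in eight of ten or more of the steps: so much to allow for on a next step of the class. With the geometries unchanged, a better level, ωB97M-V/def2-TZVP, gives this step a barrier of 41.6 kcal/mol. ωB97M-V/def2-TZVP also gives this step a reaction energy of +17.5 kcal/mol, though it may overshoot there. At ωB97M-V/def2-TZVP the median reaction energy for this step's class would be about +18 kcal/mol in place of +8.6 kcal/mol.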